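`CC[C:6]#[N+:3][CH-:5][C:8](C)=[C:4](C)[CH3:7]`

An ethyl group sits on the nitrile carbon C6 and a methyl group on C8 in the reaction `CC[C:6]#[N+:3][CH-:5][C:8](C)=[C:4](C)[CH3:7]>>CC/[CH:6]=[N:3]/[CH:5]=[C:8](/C)[C:4](C)=[CH2:7]`. As drawn, from left to right, this step is a [1,6] shift of hydrogen from a methyl group, cis to the dipole on the far carbon of the vinyl group, to the nitrile carbon of a C-vinyl nitrile ylide, giving a 2-azatriene. C6 is triply bonded to N3, which bears a formal positive charge. N3 is joined to C5, a carbon with one hydrogen and a formal negative charge. C5 is bonded to C8, and a double bond links C8 to C4. C4 carries a methyl group besides C7, the methyl carbon that holds H7. In the step, H7 passes from C7 to C6: H7-C7 breaks and H7-C6 forms. C7-C4 rises to a double bond, with C7 as a methylene end in the product. C4-C8 drops to a single bond, and C8-C5 rises to a double bond. The triple bond between the nitrile carbon and nitrogen is drawn as a double bond in the product, and the formal charges on N3 and C5 are gone. The zero of every barrier is the reactant at its lowest located minimum; all barriers rest on electronic energies from B3LYP-D3(BJ)/def2-SVP; a solvent model enters by single points alone, on the geometries optimised in the gas phase. This step has a barrier of 12.2 kcal/mol in the gas phase and one of 12.8 kcal/mol in a conductor-like polarizable continuum model of toluene: the change of medium shifts the barrier by +0.6 kcal/mol. Among the steps counted for the class, 166 in all, the shift of the barrier has +0.6 kcal/mol as its median and +0.4 kcal/mol to +0.8 kcal/mol as the span of eight in ten; this step is one of the counted; it lies within that span. Where a further step of this class comes in, the barrier in the gas phase plus 0.6 kcal/mol serves as the estimate of the one in the conductor-like model of toluene; the margin that goes with the estimate is 0.2 kcal/mol, the span's greatest distance from the median; what the margin covers is the shift's spread among the counted steps, not a model's error. For the step at hand, 12.2 kcal/mol plus 0.6 kcal/mol gives 12.8 kcal/mol, the very value computed in the conductor-like model of toluene, to the tenth; with nothing added the gap would be 0.6 kcal/mol.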